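Where does the transition state lie when this diazo compound and this alkyne react, and how high is the barrier?

Good question, and the patient way to answer it is to walk along the path, one stretch at a time. Start at the reactant end, where each molecule has its bonds as drawn: `C=CC(=[N+]=[N-])C(=O)OC` and `CC#CCO`. With labels on the reacting atoms, the whole reaction is `C=C[C:8](C(=O)OC)=[N+:7]=[N-:9].C[C:4]#[C:1]CO>>C=C[C@@:8]1(C(=O)OC)[N:7]=[N:9][C:1](CO)=[C:4]1C`. As drawn, from left to right, this step is a 1,3-dipolar cycloaddition of a diazo compound to an alkyne.

Now take the labels one at a time and read them off the drawing. In the diazo compound, C8 carries a vinyl group and the ester group, and it is double-bonded to N7, the central nitrogen. N7 is bonded to the terminal nitrogen, N9. As drawn, N7 has the formal positive charge and N9 the formal negative one. In the alkyne, C4 carries the methyl group and C1 carries the hydroxymethyl group, and C4-C1 is the triple bond.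

Next, look across the arrow. Two bonds form: C8-C4 and N9-C1. The drawn product has a ring of five atoms: C8, N7, N9, C1 and C4. The formal charges are gone from that ring. C8-N7 drops to a single bond. C4-C1 is a triple bond on the left of the arrow and a double bond on the right. The vinyl group and the ester group stay on C8, the methyl group stays on C4, and the hydroxymethyl group stays on C1.

Before we walk, we need to agree on what the numbers mean. The setting, unless another is named: electronic energy, B3LYP-D3(BJ)/def2-SVP, the gas phase, with a barrier measured from the complex of the two partners. By bond order is meant the Wiberg bond order in the IAO basis.

The atom pairs to watch are C8 and C4, and N9 and C1. 3% of the way along the stretch of the path in which the bonds change, the electronic energy at B3LYP-D3(BJ)/def2-SVP in the gas phase lies 18.3 kcal/mol above the complex of the two partners; C8-C4 measures 2.65 Å (bond order 0.05), N9-C1 measures 2.49 Å (0.07).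

So, to your first question: where does the transition state lie? 36% of the stretch of the path in which the bonds change lies before the transition state.

And how high is it? The calculation gives a 27.0 kcal/mol barrier at B3LYP-D3(BJ)/def2-SVP in the gas phase, in electronic energy, above the complex of the two partners. Beside it stands a 28.4 kcal/mol barrier at ωB97M-V/def2-TZVP//B3LYP-D3(BJ)/def2-SVP in the gas phase, in electronic energy, above the complex of the two partners.

How far have the bond changes come at that saddle point? Judged by how far the bond changes have come at the transition state, 29% on average (under 40% early, over 60% late), the transition state is early; the per cent of the stretch says where it lies on the way, which is another measure. The path has a single stage.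

Now turn to C8-C4 and N9-C1 once more, on the other side of the saddle point. 74% of the way along the stretch of the path in which the bonds change, the electronic energy at B3LYP-D3(BJ)/def2-SVP in the gas phase lies 6.3 kcal/mol above the complex of the two partners; C8-C4 measures 1.91 Å (bond order 0.71), N9-C1 measures 1.72 Å (0.81). At 74% of that stretch the path is not yet at its end: the energy there lies 34.6 kcal/mol above the minimum at the product end of the path. In the calculation, the step as a whole has a -28.3 kcal/mol reaction energy at B3LYP-D3(BJ)/def2-SVP in the gas phase, in electronic energy, between the minima at the two ends of the path. With the geometries unchanged, a better level, ωB97M-V/def2-TZVP, gives this step a reaction energy of -36.1 kcal/mol.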